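`F[c:6]1nc[cH:3][n:7][n:5]1.COc1ccc(C[C:8]#[CH:1])cc1`

C6-C1 and C3-C8 have to be made, and C6-N5 and N7-C3 have to be broken, in `F[c:6]1nc[cH:3][n:7][n:5]1.COc1ccc(C[C:8]#[CH:1])cc1>>COc1ccc(C[c:8]2[cH:3]cn[c:6](F)[cH:1]2)cc1.[N:7]#[N:5]`. Check the drawing atom by atom. The fluorinated reactant carries a ring of six atoms, three of them nitrogen. C6 bears the fluorine and C3 bears a hydrogen. N5 is bonded to C6, N7 is bonded to C3, and N5 and N7 are bonded to each other. C1 is the terminal carbon of the triple bond. C8 is its inner carbon, and C8 holds the methylene group with the methoxyphenyl ring. The drawing joins C1 to C6 and C8 to C3. The fluorine stays on C6 and the methylene group stays on C8 in the product. The new ring has six atoms, one of them nitrogen. N5 and N7 leave as dinitrogen.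

As drawn, from left to right, this step is a Diels-Alder reaction of a triazine or pyridazine with an alkyne in which dinitrogen leaves in the same kinetic step. From the saddle point the path followed at this level leads down to the aromatic ring and dinitrogen; at the bicyclic adduct's geometry, far below the saddle point, it crosses a nearly flat shelf, falling only a little, without stopping at a minimum: on this path cycloaddition and loss of dinitrogen are one step.

Every claim from here on needs a number behind it, and a convention for that number. Here the level is B3LYP-D3(BJ)/def2-SVP in the gas phase, energies are told in electronic energy and a barrier is measured from the complex of the two partners, save where something else is named. Bond orders are Wiberg bond orders in the IAO basis and charges are IAO charges.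

Start with C6 and C1: how far apart are they, and what do C6-N5 and N7-C3 hold? At 1% of the stretch of the path in which the bonds change, the electronic energy at B3LYP-D3(BJ)/def2-SVP in the gas phase is 18.6 kcal/mol above the complex of the two partners, with C6-C1 at 2.37 Å (bond order 0.11), C3-C8 at 2.51 Å (0.09), C6-N5 at 1.34 Å (1.36), N7-C3 at 1.34 Å (1.43). Where does the transition state lie? The transition state is reached at 13% of the stretch of the path in which the bonds change. How high is it? The calculation gives a barrier that comes to 26.9 kcal/mol in electronic energy above the complex of the two partners at B3LYP-D3(BJ)/def2-SVP in the gas phase. Beside that stands a barrier that comes to 28.5 kcal/mol in electronic energy above the complex of the two partners at ωB97M-V/def2-TZVP//B3LYP-D3(BJ)/def2-SVP in the gas phase.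

What share of the bond change stands done at that saddle point? The four forming and breaking bonds have made 20% of their change in bond order at the transition state, on average: by that measure (under 40% early, over 60% late) it is early; where it lies on the way, in per cent of the stretch, is another measure. Do the two breaking bonds differ there, C6-N5 against N7-C3? At the transition state, C6-N5 and N7-C3 are about equally far along.

Do the bonds change together or one after the other? Along the path C6-N5 lags behind C6-C1, and along the path N7-C3 lags behind C3-C8. And C6-N5 against N7-C3, along the whole path? Along the path N7-C3 and C6-N5 change together. How wide is the gap between C6-C1 and C6-N5, in per cent of the stretch? C6-C1 has made half of its change by 22% of the stretch of the path in which the bonds change, and C6-N5 has made half of its change by 71% of that stretch. The path runs in two stages through a single transition state, with no minimum between them.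

Test the breaking bonds once more: what remains of C6-N5 and N7-C3 at the close of the stretch, and how long are C6-C1 and C3-C8 there? At 100% of the stretch of the path in which the bonds change, the electronic energy at B3LYP-D3(BJ)/def2-SVP in the gas phase is 61.5 kcal/mol below the complex of the two partners, with C6-C1 at 1.42 Å (bond order 1.27), C3-C8 at 1.42 Å (1.30), C6-N5 at 2.29 Å (0.08), N7-C3 at 2.35 Å (0.08). At 100% of that stretch the path is not yet at its end: the energy there lies 31.7 kcal/mol above the minimum at the product end of the path. The step as drawn comes to a -93.2 kcal/mol reaction energy in electronic energy between the minima at the two ends of the path at B3LYP-D3(BJ)/def2-SVP in the gas phase.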